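`C[BH-:9](C)/[O+:7]=[CH:4]/CC1CCCC1`

Two methyl groups and the hydrogen H9 sit on boron B9, and the oxygen O7 joins B9 to carbon C4, which bears one hydrogen of its own and a methylene group leading to a cyclopentane ring: `C[BH-:9](C)/[O+:7]=[CH:4]/CC1CCCC1>>C[B:9](C)[O:7][CH2:4]CC1CCCC1`. As drawn, from left to right, this step is a hydride shift from boron to carbon in the Lewis adduct of a borane and a carbonyl compound. The reactant `C[BH-:9](C)/[O+:7]=[CH:4]/CC1CCCC1` is one neutral molecule that carries two formal charges. Boron B9 is drawn with four single bonds, to its two methyl carbons, to H9 and to O7, and it bears the negative charge. Oxygen O7 is drawn with a single bond to B9 and a double bond to C4, and it bears the positive charge. The methylene group on C4 separates that carbon from the five-membered ring; the ring and the two methyl groups on boron are drawn alike on both sides of the arrow, and none of their bonds is among those that change. As drawn, one bond forms and one breaks, and both of them involve H9: B9-H9 breaks and H9-C4 forms. O7 stays attached to both B9 and C4 on either side of the arrow, and it links the atom that holds H9 in the reactant to the atom that receives it. C4-O7 drops to a single bond. B9-O7 is drawn as a single bond on both sides. The product `C[B:9](C)[O:7][CH2:4]CC1CCCC1` is uncharged: its new bond is H9-C4, which leaves C4 with two hydrogens, its methylene group and O7, and boron now bears three groups, the two methyl groups and O7. Geometries from B3LYP-D3(BJ)/def2-SVP; on them electronic energies in the gas phase, barriers from the reactant at its lowest located minimum. Between B3LYP/def2-SVP and B3LYP-D3(BJ)/def2-SVP this step's barrier moves by -0.6 kcal/mol: from 13.0 kcal/mol to 12.4 kcal/mol. For that change the class's median is -1.0 kcal/mol over 120 steps computed alike; eight of ten lie between -1.9 kcal/mol and -0.5 kcal/mol; this step lies inside that span. A next step of this class computed alike: its barrier at B3LYP/def2-SVP plus the class's median, give or take 0.9 kcal/mol, is what to expect at B3LYP-D3(BJ)/def2-SVP: it held in eight of ten or more of these steps. For this step the sum is 12.0 kcal/mol and the barrier at B3LYP-D3(BJ)/def2-SVP 12.4 kcal/mol: 0.4 kcal/mol apart, within the allowance; without the median added the miss is 0.6 kcal/mol; this step is one of the 120 steps counted.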